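`CC[O:6][CH2:7][CH:1]1CC1`

Three bonds carry this step: C7-C1 breaks, C7-H7 breaks, and C1-H7 forms. In the reactant `CC[O:6][CH2:7][CH:1]1CC1` the carbon C7 stands between the ether oxygen O6 and the ring carbon C1 of the cyclopropyl group, and it bears H7. The hydrogen passes from C7 to its neighbour C1 while the link between these two carbons is given up, so the molecule falls into two fragments: `C1C[CH2:1]1`, which takes H7 along on C1, and `CC[O+:6]=[CH-:7]`, in which C7 keeps one hydrogen and is drawn with a formal negative charge beside a formally positive O6. Between the same two drawings, O6-C7 rises to a double bond. At the saddle point the reacting atoms C7, H7 and C1 form a ring of three atoms.

The saddle point and the minima on both sides of it were optimised at B3LYP-D3(BJ)/def2-SVP; every other level enters as a single point on those structures. Two questions are then open. How high is the barrier of this fragmentation, and by how much does the number move when the level is changed? A convention comes before any value: unless something else is named, an energy here is an electronic energy at B3LYP-D3(BJ)/def2-SVP in the gas phase, and a barrier is counted from the minimum at the reactant end of the path.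

For the climb from the ether to the saddle point, the calculation gives a barrier in electronic energy above the minimum at the reactant end of the path at B3LYP-D3(BJ)/def2-SVP in the gas phase that comes to 85.6 kcal/mol. Across the whole path it gives a reaction energy of 69.8 kcal/mol in electronic energy between the minima at the two ends of the path at B3LYP-D3(BJ)/def2-SVP in the gas phase.

The nearest level by name is the same one with the dispersion term left out. There the calculation gives a barrier in electronic energy above the minimum at the reactant end of the path at B3LYP/def2-SVP//B3LYP-D3(BJ)/def2-SVP in the gas phase that comes to 84.6 kcal/mol. As for the correction itself, at B3LYP-D3(BJ)/def2-SVP, in electronic energy, the D3(BJ) dispersion term moves the barrier, counted from the minimum at the reactant end of the path, by 1.0 kcal/mol, which counts as about the same. Between the ends of the path the calculation gives a reaction energy of 67.5 kcal/mol in electronic energy between the minima at the two ends of the path at B3LYP/def2-SVP//B3LYP-D3(BJ)/def2-SVP in the gas phase.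

The remaining level differs in both parts of its name. For the two fragments against the ether, the calculation gives a reaction energy of 66.9 kcal/mol in electronic energy between the minima at the two ends of the path at ωB97M-V/def2-TZVP//B3LYP-D3(BJ)/def2-SVP in the gas phase. For the saddle point it gives a barrier in electronic energy above the minimum at the reactant end of the path at ωB97M-V/def2-TZVP//B3LYP-D3(BJ)/def2-SVP in the gas phase that comes to 89.3 kcal/mol. Going from B3LYP-D3(BJ)/def2-SVP to ωB97M-V/def2-TZVP//B3LYP-D3(BJ)/def2-SVP, in electronic energy in the gas phase, raises the barrier, counted from the minimum at the reactant end of the path, by 3.7 kcal/mol.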